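Look at what sits around the reacting atoms in `CC(C)[C@@H:1]1[C:6](=O)[CH:3]=[C:7]1Cl>>CC(C)/[CH:1]=[C:7](\Cl)[CH:3]=[C:6]=O`. C1 carries an isopropyl group and one hydrogen, C7 carries a chlorine, C6 carries the carbonyl oxygen, and C3 carries one hydrogen. The step drawn here, read from left to right, is an electrocyclic ring opening of a cyclobutenone to a vinylketene. What is each molecule? On the left you have a four-membered ring with a ketone carbon and one carbon-carbon double bond. On the right you have an open chain that ends in a ketene. Which bond is gone? C6-C1 breaks. Is any bond new between atoms that were apart? None is; the other changes are changes of bond order. C6-C3 rises to a double bond, C7-C1 rises to a double bond, and C3-C7 drops to a single bond. C1 is a stereocentre on the left. On the right you find the isopropyl group and the chlorine drawn on the same side of C7-C1. Electronic energies in the gas phase are used throughout; both levels are run on one set of geometries, from B3LYP-D3(BJ)/def2-SVP; a reaction energy is the difference between the minima at the two ends of the path. At M06-2X/def2-TZVP this step's reaction energy is -1.5 kcal/mol; at ωB97M-V/def2-TZVP it is 0.3 kcal/mol; the shift is +1.8 kcal/mol; the reaction energy's sign turns between the two levels. Among the 127 steps counted for this class, the median shift is +2.6 kcal/mol, with eight of ten between +2.1 kcal/mol and +3.4 kcal/mol; among those counted, this step lies under that span. On a further step of the class, its reaction energy at M06-2X/def2-TZVP plus 2.6 kcal/mol stands for the one at ωB97M-V/def2-TZVP, with a margin of 0.8 kcal/mol, as far as that span reaches from the median; it is the shift's spread that the margin measures: how near either level comes to the true value is another matter. This step by the rule: -1.5 kcal/mol plus 2.6 kcal/mol comes to 1.1 kcal/mol; the value computed at ωB97M-V/def2-TZVP is 0.3 kcal/mol; the difference, 0.8 kcal/mol, is inside the margin; a step beyond the span's end nearer the median can still lie inside the margin, which is the span's longer side.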